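`CC(=O)[C:7]1=[CH:2][C@H:8](C)[C:3](=[O:9])[CH2:1]1>>CC(=O)[C:7](/[CH:2]=[CH:8]/C)=[CH2:1].[C-:3]#[O+:9]`

`C[C@H:8]1[CH:2]=[C:7](C=O)[CH2:1][C:3]1=[O:9]>>C/[CH:8]=[CH:2]/[C:7](C=O)=[CH2:1].[C-:3]#[O+:9]`

Read from left to right, both reactions drawn here are of one class: each is a cheletropic loss of carbon monoxide from a cyclic ketone to a diene.

One change separates the two structures: the group on C7. The acetyl member has an acetyl group there, the formyl member a formyl group, and every other atom is drawn alike in both. Each reactant is a cyclopentenone, a five-membered ring ketone. C3 is the ring carbonyl carbon, double-bonded to O9, with C8 on one side and the methylene carbon C1 on the other. C8 carries a methyl group and is a stereocentre. C2-C7 is the ring double bond.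

The bond changes are the same for both members. Two bonds break, C8-C3 and C1-C3, and no bond forms between atoms that started apart. C3 leaves with O9 as carbon monoxide, and C3-O9 rises to a triple bond. The four remaining ring carbons open into a chain: C8-C2 rises to a double bond, C7-C1 rises to a double bond, and C2-C7 drops to a single bond. The changed group sits on neither end of a breaking bond. Its atom, C7, is next to C1, which loses its bond to C3. Besides carbon monoxide, each member gives a diene with C1 as its methylene end, the methyl group on C8 and the acetyl or formyl group still on C7.

Both levels use one set of geometries, optimised at B3LYP-D3(BJ)/def2-SVP; the kind of energy and the medium stay the same throughout: electronic energy, in the gas phase; no lower barrier is named where the two lie within 1.0 kcal/mol; for either member a barrier is the height above the reactant at its lowest located minimum.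

At B3LYP/def2-SVP one finds a barrier of 51.0 kcal/mol for the acetyl member and of 49.8 kcal/mol for the formyl member: the two lie 1.2 kcal/mol apart, and the formyl member has the lower barrier.

The acetyl member's barrier stands at 50.5 kcal/mol and the formyl member's at 49.6 kcal/mol at B3LYP-D3(BJ)/def2-SVP; with 0.9 kcal/mol between the two, the barriers are too close to call.

With the change of level the acetyl member's barrier moves by -0.5 kcal/mol and the formyl member's by -0.2 kcal/mol; the gap between the two, counted as the formyl member's barrier less the acetyl member's, changes from -1.2 kcal/mol to -0.9 kcal/mol, by 0.3 kcal/mol.

Across 320 counted pairs of 264 reactions in this class, the same change of level moves a barrier by 1.0 kcal/mol in the median and a pair's gap by 0.3 kcal/mol, sizes without sign; eight of ten gaps move by 0.6 kcal/mol or less; 129 of the pairs have a gap that is called at B3LYP/def2-SVP: at B3LYP-D3(BJ)/def2-SVP the order is kept in 110 of these, turned round in none and too close to call in 19; this pair is one of those counted.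

If a further pair of this class is in question, the estimate of the gap at B3LYP-D3(BJ)/def2-SVP is the gap at B3LYP/def2-SVP, to within 0.6 kcal/mol in eight cases of ten; a barrier by itself moves by 1.0 kcal/mol in the median, at least twice as far as a gap (0.3 kcal/mol); how true either level is lies outside these numbers.

The gap of this pair moves by 0.3 kcal/mol, which lies within the 0.6 kcal/mol that covers eight cases of ten; the formyl member has the lower barrier at B3LYP/def2-SVP; at B3LYP-D3(BJ)/def2-SVP the two are too close to call.

How often such an estimate holds was counted on some computed cases of the class; for further cases it may hold less often.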